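In `CC(C)/[CH:9]=[S+:1]/[O-:8].CS(=O)(=O)[C:3](C)=[CH2:4]>>CC(C)[C@H:9]1[S:1][O:8][CH2:4][C@:3]1(C)S(C)(=O)=O` you have to make two bonds, C9-C3 and O8-C4, and you have to give up two double bonds: C9-S1 drops to a single bond, and C3-C4 drops to a single bond. As drawn, from left to right, this step is a 1,3-dipolar cycloaddition of a sulfine (a thiocarbonyl oxide) to an alkene.

What is the left-hand molecule? It is `CC(C)/[CH:9]=[S+:1]/[O-:8]`, a chain of three atoms: C9, S1 and O8. S1 stands between the other two and carries the formal positive charge, O8 carries the formal negative charge, and C9 bears one hydrogen and an isopropyl group. And its partner? It is `[CH2:4]=[C:3](C)S(C)(=O)=O`, an alkene whose two carbons are substituted quite differently. C4 is a methylene end with two hydrogens. C3 bears a methyl group and a methylsulfonyl group, attached through the sulfur of that group.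

Which atom meets which? Read it off the labels: the carbon end of the chain, C9, bonds to C3, the carbon with both substituents, and the oxygen end, O8, bonds to C4, the methylene end. S1 takes on no new partner, and the bond between S1 and O8 is drawn single on both sides. What does the saddle point look like? There the reacting atoms form a ring of five atoms, and the transition state is exo.

What is new in `CC(C)[C@H:9]1[S:1][O:8][CH2:4][C@:3]1(C)S(C)(=O)=O`? A five-membered ring of C9, S1, O8, C4 and C3, with no formal charge left on it. C3 is now a stereocentre bearing the methyl and methylsulfonyl groups, and C9 is a stereocentre bearing its hydrogen and the isopropyl group.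

The geometries come from B3LYP-D3(BJ)/def2-SVP; the barriers, electronic energies in the gas phase, count from the complex of the two partners. From the separated molecules this step's barrier at B3LYP-D3(BJ)/def2-SVP reads 1.1 kcal/mol; they first bind to a complex 14.3 kcal/mol below them, and from that complex the barriers here are counted. The depth of the complex is no sharp number here: in a double-zeta basis close partners borrow each other's basis functions, and that lowers both the complex and the transition state by a few kcal/mol against the separated molecules. Between B3LYP-D3(BJ)/def2-SVP and B3LYP-D3(BJ)/def2-TZVP this step's barrier moves by +6.9 kcal/mol: from 15.4 kcal/mol to 22.3 kcal/mol. Over 450 steps of the class, computed alike, that change has a median of +5.7 kcal/mol; its middle eight tenths run from +4.5 kcal/mol to +6.9 kcal/mol: this step lies at the upper edge of that span. Add the class's median to a barrier at B3LYP-D3(BJ)/def2-SVP: in eight of ten or more of these steps the sum lay within 1.2 kcal/mol of the barrier at B3LYP-D3(BJ)/def2-TZVP; on a next step of the class allow for as much. For this step too the sum came within the allowance: 21.1 kcal/mol, 1.2 kcal/mol from its barrier at B3LYP-D3(BJ)/def2-TZVP; taken as it is, the barrier at B3LYP-D3(BJ)/def2-SVP misses that at B3LYP-D3(BJ)/def2-TZVP by 6.9 kcal/mol; this step is itself among the 450 steps counted.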